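In `C=C[N:9]=[N+:8]=[N-:3].COC[C:5]1=[CH:6]CCC1>>C=C[N:9]1[N:8]=[N:3][C@@H:6]2CCC[C@:5]12COC`, N9 carries a vinyl group and N3 is the unsubstituted end of the azide, while C5 carries a methoxymethyl group and C6 bears one hydrogen, both carbons lying in a five-membered ring. The step drawn here, read from left to right, is a 1,3-dipolar cycloaddition of an azide to an alkene. Two new bonds form, N9-C5 and N3-C6, while C5-C6 and N8-N9 each drop to a single bond. The product carries a new five-membered ring of three nitrogens and two carbons, fused to the carbocycle.

From these structures one would expect the trisubstituted alkene to be an unactivated and reluctant partner. The forecaster reasoned that conjugation with the vinyl group would make the azide slightly less reactive. It expected the ether oxygen to have only a faint influence on the barrier. For the overall energy change, the forecaster reasoned that two sigma bonds replacing two pi bonds should release energy. It expected the new ring to carry no severe penalty, and it expected the substitution at C5 to trim the release somewhat.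

The setting, unless another is named: electronic energy, ωB97M-V/def2-TZVP//B3LYP-D3(BJ)/def2-SVP, the gas phase, with a barrier measured from the separated molecules. The step has a 17.7 kcal/mol barrier at ωB97M-V/def2-TZVP//B3LYP-D3(BJ)/def2-SVP in the gas phase, in electronic energy, above the separated molecules. The blind forecast of 22.0 kcal/mol for the barrier in electronic energy above the separated molecules at ωB97M-V/def2-TZVP//B3LYP-D3(BJ)/def2-SVP in the gas phase proved 4.3 kcal/mol too high. With zero-point energy included, the step shows an 18.6 kcal/mol barrier at ωB97M-V/def2-TZVP//B3LYP-D3(BJ)/def2-SVP in the gas phase, in electronic energy with zero-point energy, above the separated molecules. Next comes an 18.1 kcal/mol barrier at ωB97M-V/def2-TZVP//B3LYP-D3(BJ)/def2-SVP in the gas phase, in enthalpy, above the separated molecules.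

The quantity that enters a rate constant comes next: the work needed to reach the saddle point at a fixed temperature and pressure. The harmonic treatment yields a 31.6 kcal/mol barrier at ωB97M-V/def2-TZVP//B3LYP-D3(BJ)/def2-SVP in the gas phase, in free energy (harmonic, 1 atm), above the separated molecules. On the geometry level alone, at B3LYP-D3(BJ)/def2-SVP in the gas phase, free energy (harmonic, 1 atm) in place of electronic energy raises the barrier, counted from the separated molecules, by 13.9 kcal/mol. Treating the low modes after Grimme gives a 32.3 kcal/mol barrier at ωB97M-V/def2-TZVP//B3LYP-D3(BJ)/def2-SVP in the gas phase, in free energy (low modes after Grimme, 1 atm), above the separated molecules. The other standard state brings a 29.7 kcal/mol barrier at ωB97M-V/def2-TZVP//B3LYP-D3(BJ)/def2-SVP in the gas phase, in free energy (harmonic, 1 M), above the separated molecules. With the low modes after Grimme, that standard state brings a 30.4 kcal/mol barrier at ωB97M-V/def2-TZVP//B3LYP-D3(BJ)/def2-SVP in the gas phase, in free energy (low modes after Grimme, 1 M), above the separated molecules.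

The path ends with a -28.2 kcal/mol reaction energy at ωB97M-V/def2-TZVP//B3LYP-D3(BJ)/def2-SVP in the gas phase, in electronic energy, between the minima at the two ends of the path. The same minima show a -24.4 kcal/mol reaction energy at B3LYP-D3(BJ)/def2-SVP in the gas phase, in electronic energy, between the minima at the two ends of the path. The separated sides show a -37.1 kcal/mol reaction energy at ωB97M-V/def2-TZVP//B3LYP-D3(BJ)/def2-SVP in the gas phase, in electronic energy, between the separate, relaxed molecules of the two sides. The blind forecast of -26.0 kcal/mol for the reaction energy in electronic energy between the separate, relaxed molecules of the two sides at ωB97M-V/def2-TZVP//B3LYP-D3(BJ)/def2-SVP in the gas phase proved 11.1 kcal/mol too high.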